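How far along its path does the saddle point of this step lie, and where does it stand among the steps of its class? The ring of atoms in which the bonds change is read from the reaction as drawn, `c1ccc([CH:5]=[N+:7]=[N-:6])cc1.FC(F)[C:8]#[CH:3]>>FC(F)[C:8]1=[CH:3][C@@H:5](c2ccccc2)[N:7]=[N:6]1`: at the saddle point the reacting atoms C5, N7, N6, C8 and C3 form a ring of five atoms. One partner is `c1ccc([CH:5]=[N+:7]=[N-:6])cc1`, a chain of three reacting atoms: C5 carries a phenyl group and one hydrogen and is double-bonded to N7, which is double-bonded in turn to the terminal N6. As drawn, N7 bears a formal positive charge and N6 a formal negative charge. The other partner is `FC(F)[C:8]#[CH:3]`, in which C3 carries one hydrogen and is triple-bonded to C8, and C8 carries a difluoromethyl group, a carbon with two fluorines and one hydrogen. The step drawn here, read from left to right, is a 1,3-dipolar cycloaddition of a diazo compound to an alkyne.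

Two bonds form. C5-C3 is a new bond from the carbon bearing the phenyl group to the alkyne carbon bearing hydrogen. N6-C8 is a new bond from the terminal nitrogen to the alkyne carbon bearing the difluoromethyl group. No pair of atoms bonded in the partners comes apart. C5-N7 drops to a single bond. C3-C8, triple in the alkyne, stands as a double bond in the product. N6 and N7 are drawn double-bonded on both sides of the arrow, and the product `FC(F)[C:8]1=[CH:3][C@@H:5](c2ccccc2)[N:7]=[N:6]1` carries no formal charges. That product is a five-membered ring with two adjacent nitrogens. In it, C5 is the one saturated ring atom, bearing the phenyl group and one hydrogen, and it is drawn as a stereocentre. C3 keeps its hydrogen and stands next to C5. C8 keeps the difluoromethyl group and stands next to N6. The two substituted carbons, C5 and C8, are thus linked through C3 on one side of the ring and through the two nitrogens on the other.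

Energies are electronic, at B3LYP-D3(BJ)/def2-SVP in the gas phase, counted from the complex of the two partners; how far a bond has come means the share made of its change in Wiberg bond order between the path's two ends. This step's barrier is 16.0 kcal/mol and its reaction energy -45.9 kcal/mol. The saddle point in numbers: C5-C3 2.22 Å (bond order 0.31) and N6-C8 2.32 Å (bond order 0.24). 26%: so far, on the mean, the two forming bonds have come at the saddle point; over 277 steps of the class, computed alike, the median is 26%, and the middle eight tenths run from 23% to 29%: this step lies inside that span. These steps split at their median reaction energy, -44.4 kcal/mol: the more downhill half has its saddle points at a median of 25%, the other half at 28%: in this class the bonds have come less far at the saddle points of the more downhill steps; this step is of the more downhill half. Three classes computed alike, in the order of their median reaction energies, each with that median and with the median of how far the bonds have come at its saddle points: this step's class, 277 steps: -44.4 kcal/mol, 26%; a transfer of two hydrogens from an amine borane to a carbonyl group, 235 steps: -17.5 kcal/mol, 38%; a loss of dihydrogen from a five-membered ring (a 1,4-elimination across the ring), 189 steps: +10.5 kcal/mol, 47%. Eight of ten or more of the steps of this step's class keep within 3 points of its median; allow for as much on a next step of the class; less far the more downhill that next step is.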